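A: Begin with what the forecaster could see. It had the structures, `C[NH:7][CH2:3][CH:1](O)[N:4]=O>>O[CH:1]=[CH2:3].C[NH:7][N:4]=O`, the list of bonds that change, and the setting of the calculation. It saw no length, no bond order and no energy.

B: And what do the structures themselves say?

A: The reactant `C[NH:7][CH2:3][CH:1](O)[N:4]=O` has the amine nitrogen N7 on C3 and the nitroso nitrogen N4 on C1, which also bears the hydroxyl group. C1-N4 breaks, C3-N7 breaks, and N7-N4 forms. The products are `[CH2:3]=[CH:1]O` and `C[NH:7][N:4]=O`. The four reacting atoms N7, C3, C1 and N4 make a ring of four at the saddle point.

B: How did the forecaster get from there to a barrier?

A: The forecaster reasoned that two sigma bonds break while only one sigma bond and one pi bond form. It reasoned that orbital overlap in a four-membered arrangement would be poor, so the barrier should be high.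

B: And the look of the transition state?

A: The forecaster argued that the breaking bonds are strong (a mistake for C1-N4, since a carbon-nitroso bond is weak) and that the stabilising interactions would develop only as N7 approaches N4. It concluded that the transition state should be central, with both breaking bonds expected to be stretched beyond their normal length but not severed.

B: Did it treat the two breaking bonds alike?

A: The forecaster thought that C3-N7 would break somewhat more readily, given the amine as leaving group. It expected C3-N7 to be the longer of the two at the transition state.

B: Then the calculation. Whose numbers are these?

A: That comes ahead of any number. Bond orders (Wiberg, IAO basis) and IAO charges are ours, at B3LYP-D3(BJ)/def2-SVP on the geometries of the RGD1 data set. The saddle point and the energies are that set's own: electronic energies at B3LYP-D3/TZVP in the gas phase, each side as the set optimised it, each molecule on its own. The set assigned the saddle point to this reaction with a trained classifier, and it reports no path followed from it at a DFT level.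

B: What does the ring look like at the saddle point?

A: The geometry shows N7-N4 at 1.82 Å and C1-N4 at 2.05 Å and C3-N7 at 2.01 Å at the transition state. On the bond orders of the two breaking bonds: the bond order of C1-N4 at the transition state, 0.39, and that of C3-N7, 0.39, are about the same. The bond between the two carbons appears as C1-C3 with a bond order of 1.34 at the transition state.

B: How far has each bond changed there?

A: On the shares of change: N7-N4 has made 50% of its change in bond order, C1-N4 has made 63% of its change in bond order, and C3-N7 has made 64% of its change in bond order. As an average, the three forming and breaking bonds have made 59% of their change in bond order on average.

B: And the energies?

A: The calculation gives a 59.2 kcal/mol barrier above the reactant. Between the two sides it gives a reaction energy of 6.7 kcal/mol. For the back reaction it gives a 52.5 kcal/mol reverse barrier above the separate products.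

B: Now item by item. The position of the transition state?

A: On the position: the blind forecast that the transition state would be central holds: the saddle point is central.

B: The two breaking bonds?

A: On the bond at the nitroso nitrogen: the blind forecast of 2.00 Å for C1-N4 at the transition state was 0.05 Å too short, which counts as a hit. On the bond at the amine nitrogen: the forecast of 2.10 Å for C3-N7 was 0.09 Å too long, which counts as a hit.

B: And the height?

A: On the barrier: the blind forecast of 48.0 kcal/mol for the barrier was 11.2 kcal/mol too low.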